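Which groups sit next to the atoms that react? The reaction as drawn is `COC(=O)[C:5]1=[C:7](c2cc(F)cc(F)c2)[CH2:9][S:3](=O)(=O)[CH2:2]1>>COC(=O)[C:5]([C:7](c1cc(F)cc(F)c1)=[CH2:9])=[CH2:2].O=[S:3]=O`. The reactant holds a five-membered ring. In that ring S3 carries two oxygens and is bonded to the methylene carbons C2 and C9. C2 is joined to C5, which bears the methyl ester group, and C9 is joined to C7, which bears the difluorophenyl ring. C5 and C7 share the ring's double bond. As drawn, from left to right, this step is a cheletropic loss of sulfur dioxide from a 3-sulfolene to a diene. The drawing demands this much: C9-S3 and C2-S3 break, C7-C5 drops to a single bond, and C9-C7 and C5-C2 each rise to a double bond.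

What should the substituents do to the climb? The forecaster reasoned that both groups would stabilise the reactant about as much as the diene. It expected the ester on C5 to raise the barrier. It expected the aryl group on C7 to offset that effect. And where should the products lie? The forecaster reasoned that the product pair would lie above the reactant. It expected the lost carbon-sulfur bonds to cost more than the new carbon-carbon pi bond and the bonding in free sulfur dioxide would repay. It expected the added conjugation in the diene to temper that cost.

Before any number, what is being counted? Energies are given in electronic energy at ωB97M-V/def2-TZVP//B3LYP-D3(BJ)/def2-SVP in the gas phase, unless something else is named, and a barrier is counted from the reactant at its lowest located minimum. The calculation finds a barrier in electronic energy above the reactant at its lowest located minimum at ωB97M-V/def2-TZVP//B3LYP-D3(BJ)/def2-SVP in the gas phase that comes to 34.3 kcal/mol. The blind forecast of 34.0 kcal/mol for the barrier in electronic energy above the reactant at its lowest located minimum at ωB97M-V/def2-TZVP//B3LYP-D3(BJ)/def2-SVP in the gas phase lies 0.3 kcal/mol under the calculated value and counts as a hit.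

But which energy is meant? Zero-point energy enters next, and with it comes a barrier in electronic energy with zero-point energy above the reactant at its lowest located minimum at ωB97M-V/def2-TZVP//B3LYP-D3(BJ)/def2-SVP in the gas phase that comes to 32.2 kcal/mol. The enthalpy of activation is the difference in enthalpy between the transition state and the reactant, with thermal energy and the pressure-volume term included. For this step the enthalpy gives a barrier in enthalpy above the reactant at its lowest located minimum at ωB97M-V/def2-TZVP//B3LYP-D3(BJ)/def2-SVP in the gas phase that comes to 32.6 kcal/mol. The harmonic free energy brings a barrier in free energy (harmonic, 1 atm) above the reactant at its lowest located minimum at ωB97M-V/def2-TZVP//B3LYP-D3(BJ)/def2-SVP in the gas phase that comes to 30.7 kcal/mol. The treatment of the low modes is the next choice, and it brings a barrier in free energy (low modes after Grimme, 1 atm) above the reactant at its lowest located minimum at ωB97M-V/def2-TZVP//B3LYP-D3(BJ)/def2-SVP in the gas phase that comes to 31.4 kcal/mol. With the standard state changed, the calculation has a barrier in free energy (harmonic, 1 M) above the reactant at its lowest located minimum at ωB97M-V/def2-TZVP//B3LYP-D3(BJ)/def2-SVP in the gas phase that comes to 30.7 kcal/mol and a barrier in free energy (low modes after Grimme, 1 M) above the reactant at its lowest located minimum at ωB97M-V/def2-TZVP//B3LYP-D3(BJ)/def2-SVP in the gas phase that comes to 31.4 kcal/mol.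

How much depends on the method? Keep the geometries and change the level of theory. The barrier in electronic energy above the reactant at its lowest located minimum in the gas phase, always with the saddle point and the minima on both sides as optimised at B3LYP-D3(BJ)/def2-SVP, comes to 20.2 kcal/mol at B3LYP-D3(BJ)/def2-SVP, 30.4 kcal/mol at ωB97X-D/6-311+G(d,p), 29.1 kcal/mol at ωB97X-D/def2-SVP, 35.4 kcal/mol at ωB97X-D/def2-TZVP and 34.3 kcal/mol at ωB97M-V/def2-TZVP. What does each move away from the geometry's own level amount to? Going from B3LYP-D3(BJ)/def2-SVP to ωB97X-D/def2-SVP//B3LYP-D3(BJ)/def2-SVP, in electronic energy in the gas phase, raises the barrier, counted from the reactant at its lowest located minimum, by 8.9 kcal/mol, and going from B3LYP-D3(BJ)/def2-SVP to ωB97X-D/6-311+G(d,p)//B3LYP-D3(BJ)/def2-SVP, in electronic energy in the gas phase, raises the barrier, counted from the reactant at its lowest located minimum, by 10.2 kcal/mol. Likewise, going from B3LYP-D3(BJ)/def2-SVP to ωB97X-D/def2-TZVP//B3LYP-D3(BJ)/def2-SVP, in electronic energy in the gas phase, raises the barrier, counted from the reactant at its lowest located minimum, by 15.2 kcal/mol.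

What happens once a continuum surrounds the molecule? Going from the gas phase to a conductor-like polarizable continuum model of toluene at B3LYP-D3(BJ)/def2-SVP, in electronic energy, raises the barrier, counted from the reactant at its lowest located minimum, by 1.4 kcal/mol, and going from the gas phase to the SMD (solvation model based on density) continuum model of toluene at B3LYP-D3(BJ)/def2-SVP, in electronic energy, raises the barrier, counted from the reactant at its lowest located minimum, by 1.6 kcal/mol. Next, going from the gas phase to a conductor-like polarizable continuum model of acetonitrile at B3LYP-D3(BJ)/def2-SVP, in electronic energy, raises the barrier, counted from the reactant at its lowest located minimum, by 2.3 kcal/mol, and going from the gas phase to the SMD (solvation model based on density) continuum model of acetonitrile at B3LYP-D3(BJ)/def2-SVP, in electronic energy, raises the barrier, counted from the reactant at its lowest located minimum, by 2.7 kcal/mol.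

Where does the step lead? The path ends in an 11.7 kcal/mol reaction energy in electronic energy between the minima at the two ends of the path at ωB97M-V/def2-TZVP//B3LYP-D3(BJ)/def2-SVP in the gas phase. The same minima show a -0.8 kcal/mol reaction energy in electronic energy between the minima at the two ends of the path at B3LYP-D3(BJ)/def2-SVP in the gas phase. The separated pair shows a 16.2 kcal/mol reaction energy in electronic energy between the separate, relaxed molecules of the two sides at ωB97M-V/def2-TZVP//B3LYP-D3(BJ)/def2-SVP in the gas phase. The blind forecast of 14.0 kcal/mol for the reaction energy in electronic energy between the separate, relaxed molecules of the two sides at ωB97M-V/def2-TZVP//B3LYP-D3(BJ)/def2-SVP in the gas phase lies 2.2 kcal/mol under the calculated value.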